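The groups on and next to the reacting atoms can be read off the reaction as drawn: `CC(=O)OC[C@@:4]1([N+:8](C)(C)[O-:7])CC[CH2:6]1>>CC(=O)OC[C:4]1=[CH:6]CC1.C[N:8](C)[OH:7]`. As drawn, from left to right, this step is a Cope elimination. The reactant is a cyclobutane. Its ring carbon C4 carries an acetoxymethyl group and the nitrogen N8, and it is bonded to the ring methylene C6, which bears two hydrogens, H6 among them. N8 carries two methyl groups and the oxygen O7, with a formal positive charge on N8 and a formal negative charge on O7. Counted along the bonds, O7, N8, C4, C6 and H6 form a chain of five atoms, with O7 and H6 at its ends. H6 passes from C6 to O7: H6-C6 breaks and H6-O7 forms. C4-N8 breaks, and the nitrogen leaves C4 with its two methyl groups and O7. C6-C4 rises to a double bond. Dimethylhydroxylamine is one product, with N8 and O7 neutral. The other is a cyclobutene, with the acetoxymethyl group on C4 and one hydrogen on C6. The level is B3LYP-D3(BJ)/def2-SVP throughout, and the kind of energy is electronic; a solvent model enters by single points alone, on the geometries optimised in the gas phase; as its zero a barrier has the reactant at its lowest located minimum. This step's barrier stands at 26.0 kcal/mol in a conductor-like polarizable continuum model of acetonitrile and at 24.8 kcal/mol in the SMD (solvation model based on density) continuum model of acetonitrile; that makes a shift of -1.2 kcal/mol. In the class as counted, 64 steps, the median of the shifts is -1.2 kcal/mol, and -1.6 kcal/mol to -0.8 kcal/mol is the span of eight in ten; this step is one of the counted; it lies within that span. For a further step that belongs to this class, the barrier in the SMD model of acetonitrile is estimated as the one in the conductor-like model of acetonitrile less 1.2 kcal/mol; the margin on that is 0.4 kcal/mol, the farthest that the span runs from its median; what the margin covers is the shift's spread among the counted steps, not a model's error. For the step at hand, 26.0 kcal/mol less 1.2 kcal/mol gives 24.8 kcal/mol, the very value computed in the SMD model of acetonitrile, to the tenth; with nothing taken off the gap would be 1.2 kcal/mol. On the same geometries the more reliable ωB97M-V/def2-TZVP puts this step's gas-phase barrier 9.9 kcal/mol higher than B3LYP-D3(BJ)/def2-SVP does.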